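Take two reactions: `C=[C:7](/[CH:1]=[N:8]/N)[CH2:4][CH3:14]>>[CH2:14]=[CH2:4].C=[C:7]=[CH:1][NH:8]N`, the first reaction, and `C/[C:11]([CH:2]=O)=[C:13](\C)[NH2:5]>>C[C:11]#[C:13]C.O=[CH:2][NH2:5]`, the second reaction. When the hydrazone sheds ethene and the amino aldehyde splits into an alkyne and formamide, how do their two barriers stand to each other, in electronic energy and in free energy?

The first reaction starts from one molecule. It is the hydrazone `C=[C:7](/[CH:1]=[N:8]/N)[CH2:4][CH3:14]`, a short carbon chain with a nitrogen arm. C7 is the branching carbon. It holds three neighbours: a terminal methylene group through a double bond, C1 through a single bond, and C4 through a single bond. C1 carries one hydrogen and a double bond to N8. N8 in turn carries an amino group through a nitrogen-nitrogen single bond, and that arm of two nitrogens on a carbon-nitrogen double bond makes the molecule a hydrazone. C4 and C14 are the two carbons of the ethyl group on C7: C4 is its methylene, C14 its methyl end, and H14 is one of the three hydrogens on C14. The two double bonds of the molecule stand on either side of the single bond C7-C1. Five carbons and two nitrogens make seven heavy atoms.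

Two bonds break in this reaction. C14-H14 breaks at the methyl end of the ethyl group, and C4-C7 breaks where the ethyl group meets the chain. One bond forms: N8-H14 forms, and H14 now sits on the nitrogen of the old carbon-nitrogen double bond. Three further bonds change their order without breaking. C4-C14 rises to a double bond, and the two carbons of the ethyl group leave as ethene, `[CH2:14]=[CH2:4]`. C7-C1 rises to a double bond, and C1-N8 drops to a single bond.

What remains is `C=[C:7]=[CH:1][NH:8]N`. C7 now holds two double bonds, one to its methylene and one to C1, an allene unit that the reactant lacks. C1 keeps its hydrogen and now holds N8 through a single bond, and N8 holds the former H14 and the amino group, a hydrazine end in place of the hydrazone. The double bond from C7 to its methylene and the nitrogen-nitrogen bond pass through unchanged. At the transition state the reacting atoms form a ring of six atoms: H14, N8, C1, C7, C4 and C14. One molecule goes in, and two come out.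

The second reaction also starts from one molecule, `C/[C:11]([CH:2]=O)=[C:13](\C)[NH2:5]`. Its centre is the carbon-carbon double bond C13-C11, and each end of that bond bears one methyl group and one further group. C11 bears C2, a formyl carbon with one hydrogen and a double bond to oxygen. C13 bears N5, the nitrogen of an amino group with its two hydrogens. The molecule is an aldehyde and an amine at once, with the two groups on the two ends of one double bond. Five carbons, one nitrogen and one oxygen again make seven heavy atoms.

Two bonds break here as well. C11-C2 breaks, which takes the formyl carbon off the double bond, and C13-N5 breaks, which takes the amino group off the other end. One bond forms: N5-C2 forms, and the amino nitrogen now stands on the formyl carbon. C13-C11 rises to a triple bond.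

Two molecules result. The alkyne `C[C:11]#[C:13]C` holds C11 and C13 with a methyl group on each, and it has a triple bond that the reactant lacks. Formamide, `O=[CH:2][NH2:5]`, holds C2 with its oxygen and its hydrogen, and N5 with its two hydrogens, an amide group in place of the separate aldehyde and amine. At the transition state the reacting atoms form a ring of four atoms: C2, C11, C13 and N5. Every hydrogen of the reactant ends on the atom that held it at the start.

The two drawings run parallel in several ways. Each starts from one uncharged molecule of seven heavy atoms and ends as two molecules. Each breaks one carbon-carbon single bond, and each forms one new bond at a nitrogen. Each gives one hydrocarbon, ethene in the first reaction and the alkyne in the second, and one molecule that holds the nitrogen.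

They part in many other ways. The new bond at nitrogen ends at hydrogen in the first reaction and at carbon in the second. The reacting atoms form a ring of six atoms in the first and of four in the second. The first reactant holds two nitrogens and no oxygen, the second one nitrogen and one oxygen. The first reaction builds an allene unit, the second a triple bond and an amide group. Counted off the drawings, the hydrazone has ten bonds to hydrogen and the amino aldehyde nine.

Read for the atoms at the changing bonds, one or more of the bonds that form or break in the first reaction end at a hydrogen atom, in the second reaction none does; both start from one molecule and end as more than one; the two are paired because their electronic barriers lie within 5.0 kcal/mol, their heavy atoms within three, they share no molecule and are not of one class.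

Each barrier is counted from the minimum at the reactant end of the path; all stand at ωB97M-V/def2-TZVP on geometries from B3LYP-D3(BJ)/def2-SVP in the gas phase. Temperature 298.15 K; zero-point and thermal terms from a frequency calculation at B3LYP-D3(BJ)/def2-SVP.

For the first reaction, in kcal/mol: 78.9 in electronic energy, 75.2 with zero-point energy, 75.2 as an enthalpy, 75.2 as a free energy (harmonic, 1 atm), 75.3 as a free energy (low modes after Grimme, 1 M).

From electronic energy to free energy, the second reaction's barrier in kcal/mol reads 78.3 (electronic energy), 76.5 (zero-point energy added), 76.2 (enthalpy), 77.1 (free energy, harmonic, 1 atm), 76.8 (free energy, low modes after Grimme, 1 M).

A move of the standard state from 1 atm to 1 M changes neither free-energy barrier: one species goes in and one saddle point comes out in each reaction. Apart from the standard state, the last step moves the first reaction's barrier by about 0.0 and the second's by about -0.2 kcal/mol: the low modes' treatment after Grimme.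

In electronic energy the two barriers lie within 1.0 kcal/mol of each other; in free energy (low modes after Grimme, 1 M) the second reaction's is the higher by 1.5 kcal/mol. Zero-point energy changes the first reaction's barrier less the second's by -1.9, the step to enthalpy by +0.3, the step to free energy by -0.9 and the last step by +0.4 kcal/mol: -2.1 kcal/mol in all, from +0.6 kcal/mol in electronic energy to -1.5 kcal/mol in free energy (low modes after Grimme, 1 M); a plus raises the first reaction's barrier against the second's. Of the four steps zero-point energy moves the gap most; among pairs of this kind (a hydrogen at the changing bonds in one reaction alone; both from one molecule to more than one) drawn as this one is, computed alike, in which one step leads at all, it is that step in 81 of every 100. With zero-point energy the first reaction's barrier changes by -3.7 and the second reaction's by -1.8 kcal/mol: the lower step, by 1.9 kcal/mol, is the first reaction's.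

In the hydrazone, C14-H14 sits on the methyl end of the ethyl group on C7. Across both drawings, above 2,500 cm-1 the first reaction has ten modes in the reactant and nine at the saddle point, the second nine and nine; in both the first count equals the number of bonds to hydrogen atoms; in the first reaction one bond to hydrogen breaks, C14-H14, and one such mode is missing at the saddle point; in the second reaction none breaks and none is missing. Split into stretches of bonds to hydrogen and everything else, of the two zero-point steps the modes above 2,500 cm-1 give -4.0 in the first reaction and -0.6 kcal/mol in the second, 3.4 kcal/mol apart, the lower in the first reaction; all other modes together give +0.3 in the first and -1.2 kcal/mol in the second.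

H14 passes from C14 to N8 in the hydrazone, and for these two reactions the zero-point step is the lower where a hydrogen is among the atoms whose bonds form or break, as in 82 of 100 pairs of this kind; here every pair of the kind is counted, whichever step leads, and only the two zero-point steps are compared. In the first reaction one stretch of a bond to hydrogen, a mode above 2,500 cm-1, is there in the reactant and not at the saddle point: that of the bond that breaks; its zero-point energy comes off the barrier; all other modes together take back 1.5 kcal/mol of the 3.4 kcal/mol that the modes above 2,500 cm-1 put between the two zero-point steps.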